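`FC(F)(F)[C:5]([CH:3]=[C:7]=[O:1])=[O:10].C1C[C:9](=[O:2])C1`

Both reactions keep cyclobutanone, `C1C[C:9](=[O:2])C1`, whose carbonyl holds C9 and O2. Both also keep the reacting chain of the other molecule: O10 on C5, C5 on C3, C3 on C7, and C7 carrying O1. Only the group on C5 differs, trifluoromethyl in one reaction and methoxymethyl in the other.

The trifluoromethyl reaction as drawn: `FC(F)(F)[C:5]([CH:3]=[C:7]=[O:1])=[O:10].C1C[C:9](=[O:2])C1>>FC(F)(F)[C:5]1=[CH:3][C:7](=[O:1])[O:2][C:9]2(CCC2)[O:10]1`. The methoxymethyl one: `COC[C:5](=[O:10])[CH:3]=[C:7]=[O:1].C1C[C:9](=[O:2])C1>>COC[C:5]1=[CH:3][C:7](=[O:1])[O:2][C:9]2(CCC2)[O:10]1`.

Reading the drawings, O10 bonds to C9 and O2 bonds to C7, so two new bonds form, O10-C9 and C7-O2. C9-O2, C3-C7 and O10-C5 each drop to a single bond, and C5-C3 rises to a double bond. The product holds a new six-membered ring, and the four-membered ring of the ketone stays. The varied group therefore sits directly on C5, an atom in two of the changing bonds, and one bond away from O10.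

Open questions for later me: how high is the barrier with each group? Does the change show up at O10-C9, at C7-O2, or at both? How evenly do the two bonds form? Where does each step end?

Energies now, as the calculation has them: the level is ωB97M-V/def2-TZVP//B3LYP-D3(BJ)/def2-SVP in the gas phase and the energies are given in electronic energy, unless something else is named; a barrier is counted from the separated molecules. For the swap on C5, going from the trifluoromethyl member to the methoxymethyl member raises the barrier in electronic energy above the separated molecules at ωB97M-V/def2-TZVP//B3LYP-D3(BJ)/def2-SVP in the gas phase by 3.0 kcal/mol, from 0.5 kcal/mol to 3.5 kcal/mol.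

Next, each saddle point, bond by bond. The group stands on C5, and C5 carries O10. The next bond to ask about is O10-C9. Comparing the two optimised structures, O10-C9 at the transition state of the methoxymethyl member, 2.19 Å, is shorter than that bond at the transition state of the trifluoromethyl member, 2.27 Å. Then C7-O2, at the other end of the chain from O10. Here the calculation finds that C7-O2 at the transition state of the methoxymethyl member, 1.90 Å, is longer than that bond at the transition state of the trifluoromethyl member, 1.84 Å.

Now each member alone, its two distances set against each other. C7-O2 at the transition state of the trifluoromethyl member, 1.84 Å, is shorter than O10-C9, 2.27 Å. O10-C9 at the transition state of the methoxymethyl member, 2.19 Å, is longer than C7-O2, 1.90 Å.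

Distances are one measure and bond orders another: the bond orders are of Wiberg's kind, in the IAO basis, at B3LYP-D3(BJ)/def2-SVP. In those terms, C7-O2 is further along than O10-C9 at the transition state of the trifluoromethyl member. For the pair of forming bonds as a whole, the mean share of their change in bond order that the two forming bonds have made at the transition state of the trifluoromethyl member, 26%, and that at the transition state of the methoxymethyl member, 26%, are about the same. Where on the path do the saddle points stand? The transition state is early in both members. How evenly do the bonds change? Here the synchronicity at the transition state of the trifluoromethyl member, 0.52, is smaller than that at the transition state of the methoxymethyl member, 0.70.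

Where does each step end? The reaction energy in electronic energy between the separate, relaxed molecules of the two sides at ωB97M-V/def2-TZVP//B3LYP-D3(BJ)/def2-SVP in the gas phase for the methoxymethyl member, -27.1 kcal/mol, is higher than that for the trifluoromethyl member, -29.1 kcal/mol.

Does the barrier go along with the O10-C9 distance at the transition state?

In this pair the lower barrier in electronic energy above the separated molecules at ωB97M-V/def2-TZVP//B3LYP-D3(BJ)/def2-SVP in the gas phase goes with the longer O10-C9 distance at the transition state.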